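Read as drawn, the two reactions share the azide `C[N:8]=[N+:7]=[N-:6]` and differ in the alkene alone. In one the partner is `C[C:5](C)=[CH:4]Oc1ccccc1`, with a phenoxy group on C4 and two methyl groups on C5; in the other it is `COC(OC)[CH:4]=[C:5](C)C`, with a dimethoxymethyl group on C4 and again two methyl groups on C5. The phenoxy group is joined to C4 through its oxygen, the dimethoxymethyl group through a carbon that bears two methoxy groups. The complete phenoxy reaction is `C[N:8]=[N+:7]=[N-:6].C[C:5](C)=[CH:4]Oc1ccccc1>>C[N:8]1[N:7]=[N:6][C@@H:4](Oc2ccccc2)[C:5]1(C)C`, and the dimethoxymethyl reaction is `C[N:8]=[N+:7]=[N-:6].COC(OC)[CH:4]=[C:5](C)C>>COC(OC)[C@@H:4]1[N:6]=[N:7][N:8](C)[C:5]1(C)C`.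

In each, two bonds form: N6-C4 and N8-C5. C5-C4 drops to a single bond, N8-N7 drops to a single bond, and a five-membered ring closes from N8, N7, N6, C4 and C5. The varied group sits on an atom that gains a bond. C5, its neighbour in the alkene, gains a bond too and carries the same groups in both reactions.

Three questions open from these drawings. How high is the barrier with each group on C4? How long is each forming bond at the transition state? And where does each reaction end in energy?

Energies need a common footing: here the level is ωB97M-V/def2-TZVP//B3LYP-D3(BJ)/def2-SVP in the gas phase, energies are told in electronic energy and a barrier is measured from the separated molecules, save where something else is named. In the calculation, from the dimethoxymethyl member to the phenoxy member the barrier in electronic energy above the separated molecules at ωB97M-V/def2-TZVP//B3LYP-D3(BJ)/def2-SVP in the gas phase goes up by 3.9 kcal/mol, from 18.9 kcal/mol to 22.8 kcal/mol.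

The bond to look at next is N6-C4, at the carbon that carries the varied group. The phenoxy member has N6-C4 measuring 2.16 Å at the transition state of the phenoxy member, and the dimethoxymethyl member has N6-C4 measuring 2.13 Å at the transition state of the dimethoxymethyl member. N8-C5 stands at the carbon with the two methyl groups, and each member can be read on its own for this pair of distances. For the phenoxy group, N8-C5 at the transition state of the phenoxy member, 2.18 Å, and N6-C4, 2.16 Å, are about the same. For the dimethoxymethyl group, N6-C4 at the transition state of the dimethoxymethyl member, 2.13 Å, is shorter than N8-C5, 2.19 Å.

The comparison now extends to how far the bonds have changed, and bond orders are Wiberg bond orders in the IAO basis, at B3LYP-D3(BJ)/def2-SVP. Set side by side at the saddle point, the two members are about the same in the N8-C5 distance, the mean share of their change in bond order that the two forming bonds have made and the synchronicity, all at the transition state. As for the place of the saddle point along the path, the transition state is early in both members.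

Both reactions close the same ring, and the remaining question concerns their end points: the reaction energy in electronic energy between the separate, relaxed molecules of the two sides at ωB97M-V/def2-TZVP//B3LYP-D3(BJ)/def2-SVP in the gas phase for the phenoxy member, -31.9 kcal/mol, is higher than that for the dimethoxymethyl member, -35.0 kcal/mol. A second pair of barriers completes the case: the barrier in electronic energy above the separated molecules at B3LYP-D3(BJ)/def2-SVP in the gas phase for the phenoxy member, 16.0 kcal/mol, is higher than that for the dimethoxymethyl member, 12.8 kcal/mol.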